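Which bonds change in the step `COC(C[S:5][O:9][CH2:7][C:6]#[CH:8])OC>>COC(C[S@:5]([CH:8]=[C:6]=[CH2:7])=[O:9])OC`, and what sits at its reacting atoms? In the reactant, S5 carries O9 and a methylene carbon, and that methylene carbon is attached to an acetal carbon bearing two methoxy groups and one hydrogen; O9 is bonded to the methylene carbon C7, C7 to C6, and C6 by a triple bond to C8, the terminal alkyne carbon with its one hydrogen. The step drawn here, read from left to right, is a [2,3]-sigmatropic rearrangement of a propargylic sulfenate to an allenyl sulfoxide.

The reactant is a sulfenate ester, with sulfur in its divalent form, one alkyl chain on S5 and the propargyl group on O9. The product is a sulfoxide, with three neighbours on S5: O9, C8 and the methylene carbon of the acetal chain. S5 is drawn there as a stereocentre. The new bond is C8-S5, and C7-O9 breaks. O9-S5 rises to a double bond, and C6-C7 rises to a double bond. C8-C6, triple on the left, is double on the right. In the allene, C6 is the central carbon, C7 is a terminal methylene end, and C8 bears S5 and one hydrogen. At the transition state the reacting atoms form a ring of five atoms.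

A reaction energy is the difference between the reactant and the product, each at its lowest located minimum; the comparison is of electronic energies in the gas phase; one set of geometries, optimised at B3LYP-D3(BJ)/def2-SVP, serves both levels. This step's reaction energy reads 4.3 kcal/mol at B3LYP-D3(BJ)/def2-SVP and -4.7 kcal/mol at ωB97M-V/def2-TZVP: a shift of -9.0 kcal/mol; so the reaction energy changes sign with the level. Over 89 counted steps of this class, the median shift is -7.8 kcal/mol and eight of ten fall between -9.2 kcal/mol and -6.7 kcal/mol; this step, one of those counted, lies inside that span. For a further step of this class, the reaction energy at ωB97M-V/def2-TZVP is estimated as the one at B3LYP-D3(BJ)/def2-SVP less 7.8 kcal/mol, give or take 1.4 kcal/mol (how far that span reaches from its median); such a margin covers the move from one level to the other and says nothing of the error left at the second. Worked on this step, 4.3 kcal/mol less 7.8 kcal/mol makes -3.5 kcal/mol; at ωB97M-V/def2-TZVP the calculation gives -4.7 kcal/mol, a gap of 1.2 kcal/mol, inside the margin.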